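`CS[C:10]1=[CH:6][C@@H:11]2[C:5](=O)[O:4][C@H:9]1[CH:7]=[C:2]2C(F)(F)F>>O=[C:5]=[O:4].CS[c:10]1[cH:9][cH:7][c:2](C(F)(F)F)[cH:11][cH:6]1`

`O=[C:5]1[C@@H:11]2[C:2](C(F)(F)F)=[CH:7][C@H:9]([O:4]1)[C:10](C(F)(F)F)=[CH:6]2>>O=[C:5]=[O:4].FC(F)(F)[c:2]1[cH:11][cH:6][c:10](C(F)(F)F)[cH:9][cH:7]1`

Each of the two reactions drawn here, read from left to right, is a retro-Diels-Alder loss of carbon dioxide from the bicyclic adduct of a 2-pyrone and an alkyne.

What stays the same in both reactions: the bicyclic skeleton, the trifluoromethyl group on C2 and the bonds that break. The skeleton is a six-membered carbon ring with an ester bridge across it. The bridge runs from C11 through the carbonyl carbon C5 and the ring oxygen O4 to C9. C11 and C9 are the bridgeheads, each carrying one hydrogen. Two carbon-carbon double bonds are drawn between them, C2-C7 on one side and C6-C10 on the other. Two bonds break, C11-C5 and C9-O4, and none forms. O4-C5 rises to a double bond in the departing fragment. The one change is the group on C10: the methylthio member has a methylthio group there, bonded through sulfur, and the trifluoromethyl member has a trifluoromethyl group. C10 is in neither breaking bond. It stands next to C9, directly bonded to that bridgehead, and two bonds from C11 by way of C6. Both members give carbon dioxide, made of C5, O4 and the carbonyl oxygen, and a benzene ring built from C2, C6, C7, C9, C10 and C11. The groups on C2 and C10 stand para to each other on that ring: the methylthio member gives the benzene with a methylthio and a trifluoromethyl group, the trifluoromethyl member the benzene with two trifluoromethyl groups.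

The zero of both barriers is the reactant at its lowest located minimum; at 1.0 kcal/mol or less a gap counts as too close to call; the level B3LYP-D3(BJ)/def2-SVP and the gas phase apply to every barrier here; no structure is optimised anew for the other kind of energy: geometries and harmonic frequencies are those of B3LYP-D3(BJ)/def2-SVP; the free energies are for 298.15 K, each molecule taken as an ideal gas at 1 atm.

In electronic energy one finds a barrier of 17.8 kcal/mol for the methylthio member and of 16.1 kcal/mol for the trifluoromethyl member; the gap is 1.7 kcal/mol, and the lower barrier is the trifluoromethyl member's.

In free energy the barrier is 15.6 kcal/mol for the methylthio member and 13.8 kcal/mol for the trifluoromethyl member, a gap of 1.8 kcal/mol with the trifluoromethyl member as the lower.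

Between electronic energy and free energy the two barriers move by -2.2 kcal/mol (the methylthio member) and -2.3 kcal/mol (the trifluoromethyl member); taken as the trifluoromethyl member's barrier less the methylthio member's, the gap is -1.7 kcal/mol in electronic energy and -1.8 kcal/mol in free energy, a move of 0.1 kcal/mol.

Over 329 counted pairs, made of 247 reactions of this class, 1.9 kcal/mol is the median size of a barrier's move and 0.2 kcal/mol that of a gap's; eight of ten gaps move by 0.4 kcal/mol or less; taken over the 129 pairs whose gap is called in electronic energy: the same order in free energy in 103, the other order in none, too close to call in 26; the class's count takes in this pair too.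

Where a further pair of the class comes in, take the gap in electronic energy as the estimate of the gap in free energy, usually to within 0.4 kcal/mol; against a gap's 0.2 kcal/mol, a barrier's own median move is 1.9 kcal/mol: twice as much or more; what is counted is what the change of the kind of energy does to a pair's gap, not the error of the harmonic treatment.

Here the gap moves by 0.1 kcal/mol, which is within the allowance of 0.4 kcal/mol; the pair's order holds: the trifluoromethyl member has the lower barrier in electronic energy and in free energy.

How often such an estimate holds was counted on some computed cases of the class; for further cases it may hold less often.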